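In `O=S(=O)(c1ccccc1)[N:4]=[N+:5]=[N-:3].CC(=O)[C:2]#[CH:9]>>CC(=O)[c:2]1[n:3][n:5][n:4](S(=O)(=O)c2ccccc2)[cH:9]1`, N4-C9 and N3-C2 have to be made, and N4-N5, N5-N3 and C9-C2 have to give up bond order while their atoms stay linked; no bond has to be broken outright. As drawn, from left to right, this step is a 1,3-dipolar cycloaddition of an azide to an alkyne.

What is the azide partner? It is benzenesulfonyl azide, `[N-:3]=[N+:5]=[N:4]S(=O)(=O)c1ccccc1`. A sulfur atom carries a phenyl group and two oxygen atoms and is bonded to N4. From N4 the chain runs on through N5, which bears the formal positive charge, to the end atom N3, which bears the formal negative charge. N4-N5 and N5-N3 are both drawn as double bonds.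

What is the alkyne partner? It is `[CH:9]#[C:2]C(C)=O`, and C9-C2 is drawn as a triple bond. C9 is the terminal carbon and bears one hydrogen. C2 bears an acetyl group: a carbonyl carbon with a methyl group on it.

Which end meets which? N4, the nitrogen with the sulfonyl group, meets C9, the carbon with the hydrogen. The end atom N3 meets C2, the carbon with the acetyl group.

What is new in the product, `CC(=O)[c:2]1[cH:9][n:4](S(=O)(=O)c2ccccc2)[n:5][n:3]1`? It has a triazole ring of five atoms, three nitrogen and two carbon, closed by the new bonds N4-C9 and N3-C2. N4 now bears the sulfonyl group as a ring atom, C9 its hydrogen and C2 its acetyl group, while N5 and N3 carry no substituent. The two formal charges of the azide are gone.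

Barriers from the separated molecules, in electronic energy, in the gas phase, on geometries optimised at B3LYP-D3(BJ)/def2-SVP.

From B3LYP-D3(BJ)/def2-SVP to B3LYP-D3(BJ)/def2-TZVP this step's barrier goes from 11.0 kcal/mol to 14.6 kcal/mol: by +3.6 kcal/mol.

The 131 steps of its class computed alike show +3.6 kcal/mol in the median for that change, eight of ten between +3.0 kcal/mol and +4.9 kcal/mol: this step lies inside that span.

What to allow for on a next step of this class computed alike: 1.3 kcal/mol around the barrier at B3LYP-D3(BJ)/def2-SVP with the class's median added, as in eight of ten or more of these steps.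

For this step too the sum came within the allowance: 14.6 kcal/mol, 0.0 kcal/mol from its barrier at B3LYP-D3(BJ)/def2-TZVP; with nothing added the two barriers lie 3.6 kcal/mol apart; this step is one of the 131 steps counted.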